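`[CH2:3]=[O+:2][O-:5].c1ccc(C[CH:7]=[CH2:4])cc1`

A benzyl group sits on C7 of the alkene, next to the methylene end C4, and C3 of the carbonyl oxide carries two hydrogens: `[CH2:3]=[O+:2][O-:5].c1ccc(C[CH:7]=[CH2:4])cc1>>c1ccc(C[C@@H:7]2[CH2:3][O:2][O:5][CH2:4]2)cc1`. As drawn, from left to right, this step is a 1,3-dipolar cycloaddition of a carbonyl oxide to an alkene. On the left stand two molecules. The carbonyl oxide `[CH2:3]=[O+:2][O-:5]` is a chain of three heavy atoms: C3 is double-bonded to the central oxygen O2, which bears a formal positive charge, and the terminal oxygen O5 bears a formal negative charge. The alkene `[CH2:4]=[CH:7]Cc1ccccc1` has its double bond between C7 and C4, at the end of a side chain on a phenyl ring. On the right stands one molecule, `c1ccc(C[CH:7]2[CH2:3][O:2][O:5][CH2:4]2)cc1`, with a five-membered ring made up of C3, O2, O5, C4 and C7, in which the two oxygens are adjacent and no atom bears a formal charge. Two bonds form: C3-C7 joins the carbon of the carbonyl oxide to the inner carbon of the alkene, and O5-C4 joins the terminal oxygen to the methylene end of the alkene. C3-O2 drops to a single bond. C7-C4 drops to a single bond as well. Of the three carbons in the ring, C3 and C4 each hold an oxygen, and C7 holds none. Both reaction energies are differences between the separate, relaxed molecules of the two sides, product side less reactant side; geometries, harmonic frequencies and energies are all computed at B3LYP-D3(BJ)/def2-SVP in the gas phase; the class is one in which two molecules become one. In electronic energy the reaction energy is -67.5 kcal/mol, with zero-point energy -62.0 kcal/mol: this step's correction comes to +5.5 kcal/mol. The correction is a change in zero-point energy, the energy that every vibration keeps even at absolute zero: two molecules end as one, so free motion has turned into further vibrations, and the product side holds more zero-point energy. Taking every class together, over 22,029 computed steps in which two molecules become one, none larger than 28 non-hydrogen atoms, the corrections centre on a median of +4.5 kcal/mol, with four in five between +3.4 kcal/mol and +5.6 kcal/mol; where no class is known, add 4.5 kcal/mol to the electronic reaction energy and keep a margin of 1.1 kcal/mol. That count is mostly of cycloadditions, though, and a whole class of any kind can lie outside its margin. Among 241 counted steps of this class the median correction is +5.1 kcal/mol; +4.5 kcal/mol to +5.5 kcal/mol holds four in five; this step's own correction lies at the upper end of that range. The finer rule puts the reaction energy with zero-point energy of a further step of the class at its electronic reaction energy plus 5.1 kcal/mol, margin 0.6 kcal/mol (how far that range reaches from its median); neither margin says how accurate a reaction energy is at this level: each measures the spread of the correction. Here the rule by the count of molecules yields -63.0 kcal/mol and the calculation -62.0 kcal/mol: a gap of 1.0 kcal/mol, inside that rule's margin of 1.1 kcal/mol. The class's rule on this step: -67.5 kcal/mol plus 5.1 kcal/mol gives -62.4 kcal/mol, 0.4 kcal/mol from the computed -62.0 kcal/mol, inside the class's margin of 0.6 kcal/mol; of the two the class's rule lands nearer.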